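A forecaster in this case had the drawn reaction before it, `[H]/N=[CH:5]/[CH:6]=C.C=[CH:1][NH:7]C>>[H]/N=[CH:5]/[NH:7]C.C=[CH:6][CH:1]=C`, together with the bonds that change, the level and the medium. No number of the calculation was in its view. Partner A is `[H]/N=[CH:5]/[CH:6]=C`, which bears C5 and C6, and partner B is `C=[CH:1][NH:7]C`, which bears C1 and N7. The drawing settles the connectivity. C6 is the inner carbon of a vinyl group and is joined to C5, which carries the imine nitrogen. C1 carries a methylene end and N7, and N7 carries a methyl group. In the exchange C1-C6 forms, N7-C5 forms, C5-C6 breaks and N7-C1 breaks. In the products C6 and C1 are joined in a chain of four carbons with two double bonds, and N7 sits on C5 beside the imine nitrogen.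

The forecaster reasoned that the double bonds stayed in place and offered no relief of the kind a cycloaddition would enjoy. It argued that a direct swap of two single bonds through four centres should be orbitally unfavourable. The forecaster thought that the neighbouring unsaturation would ease the stretching bonds and that the lone pair on N7 would help at C5. It concluded that these effects would lower the cost somewhat but would not make the process cheap. The forecaster judged the step to be roughly balanced in energy. A transition state on such a step should be symmetric in its bond making and breaking, and it should be central. The forecaster expected C1-C6 to be long but clearly interacting at that point, and it expected N7-C1 to be stretched beyond its starting length.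

For the energies that follow, the level is ωB97M-V/def2-TZVP//B3LYP-D3(BJ)/def2-SVP in the gas phase and the energies are given in electronic energy, unless something else is named; a barrier is counted from the complex of the two partners. The transition state holds C1, C6, C5 and N7 in a ring of four atoms. The saddle point has a single imaginary frequency of 451i cm-1, and the path has a single stage. Of the stretching of the four forming and breaking bonds in the imaginary mode, C1-C6 makes up 73%. The height of this point comes in two forms, and the first is a barrier of 81.5 kcal/mol in electronic energy above the separated molecules at B3LYP-D3(BJ)/def2-SVP in the gas phase. The second is a barrier of 89.3 kcal/mol in electronic energy above the complex of the two partners at ωB97M-V/def2-TZVP//B3LYP-D3(BJ)/def2-SVP in the gas phase. The blind forecast of 65.0 kcal/mol for the barrier in electronic energy above the complex of the two partners at ωB97M-V/def2-TZVP//B3LYP-D3(BJ)/def2-SVP in the gas phase lies 24.3 kcal/mol under the calculated value.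

On what it takes to reach this geometry, the electronic distortion energy of partner A at B3LYP-D3(BJ)/def2-SVP in the gas phase, 102.4 kcal/mol, is larger than that of partner B, 24.6 kcal/mol. Set against that stands an electronic interaction energy of -45.4 kcal/mol between the two distorted partners at the transition state at B3LYP-D3(BJ)/def2-SVP in the gas phase. In the frontier orbitals, the gap from the HOMO of partner A to the LUMO of partner B at B3LYP-D3(BJ)/def2-SVP, 8.5 eV, is larger than the gap from the HOMO of partner B to the LUMO of partner A at B3LYP-D3(BJ)/def2-SVP, 4.0 eV.

The geometry itself comes next. The optimised structure has C1-C6 at 1.98 Å at the transition state. The forecast of 2.15 Å for C1-C6 is 0.17 Å longer than the calculated value. For the breaking carbon-nitrogen bond, the path runs from N7-C1 at 1.37 Å at the reactant end of the path to N7-C1 at 1.50 Å at the transition state. The forecast of 1.95 Å for N7-C1 is 0.45 Å longer than the calculated value. The two other changing bonds stand at N7-C5 at 1.51 Å and C5-C6 at 2.14 Å.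

Lengths alone leave open how far each bond has come, and for that question bond orders are Wiberg bond orders in the IAO basis and charges are IAO charges, at B3LYP-D3(BJ)/def2-SVP. In the electron count, partner A has taken up 0.32 e of charge at the transition state. Across the ring, the bond order of N7-C5 at the transition state, 0.85, is larger than that of C1-C6, 0.45, and the bond order of N7-C1 at the transition state, 0.89, is larger than that of C5-C6, 0.32. Expressed as progress, N7-C5 stands at 71% of its change in bond order at the transition state, and C5-C6 stands at 71% of its change in bond order. For the remaining pair, C1-C6 stands at 40% of its change in bond order, and N7-C1 stands at 25% of its change in bond order. The four forming and breaking bonds have made 52% of their change in bond order on average. The blind forecast that the transition state would be central holds: the transition state is central.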